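In `CC(=O)[C:6]#[N+:8][N-:4]C` an acetyl group sits on C6 and a methyl group on N4, with N8 between them; as drawn, N8 carries the formal positive charge, N4 the formal negative charge, and C6 and N8 share a triple bond. In `CCO[C:2]#[CH:7]` an ethoxy group sits on C2, while C7, the other end of the triple bond, carries a hydrogen. The product as drawn is `CCO[c:2]1[n:4](C)[n:8][c:6](C(C)=O)[cH:7]1`. As drawn, from left to right, this step is a 1,3-dipolar cycloaddition of a nitrile imine to an alkyne. Two bonds form, C6-C7 and N4-C2, so C2, N4, N8, C6 and C7 close a ring of five atoms, with the ethoxy group on C2, the methyl group on N4 and the acetyl group on C6.

Two questions arise from these structures. How high is the saddle point on the way to that ring? And what becomes of that height as one kind of energy gives way to the next? Unless something else is named, an energy here is an electronic energy at ωB97M-V/def2-TZVP on geometries from B3LYP-D3(BJ)/def2-SVP in the gas phase and a barrier is counted from the separated molecules. For this step the calculation finds a 2.9 kcal/mol barrier at ωB97M-V/def2-TZVP//B3LYP-D3(BJ)/def2-SVP in the gas phase, in electronic energy, above the separated molecules.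

Next in the sequence comes zero-point energy, with a 3.4 kcal/mol barrier at ωB97M-V/def2-TZVP//B3LYP-D3(BJ)/def2-SVP in the gas phase, in electronic energy with zero-point energy, above the separated molecules. At B3LYP-D3(BJ)/def2-SVP in the gas phase, electronic energy with zero-point energy in place of electronic energy moves the barrier, counted from the separated molecules, by 0.5 kcal/mol: the two values count as about the same. Enthalpy is the following kind, and here the step shows a 3.2 kcal/mol barrier at ωB97M-V/def2-TZVP//B3LYP-D3(BJ)/def2-SVP in the gas phase, in enthalpy, above the separated molecules. At B3LYP-D3(BJ)/def2-SVP in the gas phase, enthalpy in place of electronic energy moves the barrier, counted from the separated molecules, by 0.3 kcal/mol: the two values count as about the same.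

The free energy of activation is the Gibbs energy of the saddle point minus that of the separated reactants in their standard state, the quantity that transition state theory turns into a rate constant. With all vibrations treated harmonically, the step has a 14.3 kcal/mol barrier at ωB97M-V/def2-TZVP//B3LYP-D3(BJ)/def2-SVP in the gas phase, in free energy (harmonic, 1 atm), above the separated molecules. At B3LYP-D3(BJ)/def2-SVP in the gas phase, free energy (harmonic, 1 atm) in place of electronic energy raises the barrier, counted from the separated molecules, by 11.4 kcal/mol. The treatment of the low modes is the next choice, and the approach after Grimme gives a 15.9 kcal/mol barrier at ωB97M-V/def2-TZVP//B3LYP-D3(BJ)/def2-SVP in the gas phase, in free energy (low modes after Grimme, 1 atm), above the separated molecules. At B3LYP-D3(BJ)/def2-SVP in the gas phase, free energy (low modes after Grimme, 1 atm) in place of electronic energy raises the barrier, counted from the separated molecules, by 13.0 kcal/mol.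

The standard state comes last. On the molar standard state, the harmonic treatment gives a 12.4 kcal/mol barrier at ωB97M-V/def2-TZVP//B3LYP-D3(BJ)/def2-SVP in the gas phase, in free energy (harmonic, 1 M), above the separated molecules. The low-mode treatment on that same standard state gives a 14.0 kcal/mol barrier at ωB97M-V/def2-TZVP//B3LYP-D3(BJ)/def2-SVP in the gas phase, in free energy (low modes after Grimme, 1 M), above the separated molecules.

Where does the step lead? The step shows a reaction energy of -119.3 kcal/mol at ωB97M-V/def2-TZVP//B3LYP-D3(BJ)/def2-SVP in the gas phase, in electronic energy, between the minima at the two ends of the path. The calculation finds a reaction energy of -113.8 kcal/mol at B3LYP-D3(BJ)/def2-SVP in the gas phase, in electronic energy, between the minima at the two ends of the path.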